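`C[C:4](=[O:8])[N:1](C(F)(F)F)[Si:9](C)(C)C>>C/[C:4]([O:8][Si:9](C)(C)C)=[N:1]\C(F)(F)F`

`CCC[N:1]([C:4](C)=[O:8])[Si:9](C)(C)C>>CCC/[N:1]=[C:4](\C)[O:8][Si:9](C)(C)C`

As drawn, from left to right, either reaction is a 1,3-shift of a silyl group from nitrogen to oxygen.

The single change between the two structures is the group on N1: a trifluoromethyl group in the trifluoromethyl member, a propyl chain in the propyl member. Each reactant is an acetamide whose nitrogen, N1, is bonded to three groups: the acetyl carbon C4, the silicon Si9 of a trimethylsilyl group, and the varied group. C4 carries a methyl group and is double-bonded to O8, and Si9 carries three methyl groups. In both reactions Si9-N1 breaks and Si9-O8 forms. In the same step C4-O8 drops to a single bond and N1-C4 rises to a double bond. The varied group stands directly on N1, a reacting atom at one end of the bond that breaks. The group's own atoms take part in none of these bond changes, and its attachment to the nitrogen is a single bond in reactant and product alike. Each product is a trimethylsilyl imidate of acetic acid, in which O8 links C4 to Si9 and N1 bears the varied group as its one substituent.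

One set of geometries, from B3LYP-D3(BJ)/def2-SVP, serves both kinds of energy, and the harmonic frequencies come from there too; the level and the medium stay the same throughout: B3LYP-D3(BJ)/def2-SVP, in the gas phase; the two barriers have one kind of zero: the reactant at its lowest located minimum; gaps of 1.0 kcal/mol or less are left uncalled; to get the zero-point-corrected energy, the harmonic vibrations' zero-point energy is added to the electronic energy.

In electronic energy the calculation gives 15.3 kcal/mol for the trifluoromethyl member and 18.0 kcal/mol for the propyl member, a gap of 2.7 kcal/mol with the trifluoromethyl member as the lower.

For the trifluoromethyl member the barrier in the zero-point-corrected energy is 14.7 kcal/mol, for the propyl member it is 17.2 kcal/mol: the trifluoromethyl member has the lower one, by 2.5 kcal/mol.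

From electronic energy to the zero-point-corrected energy the trifluoromethyl member's barrier moves by -0.6 kcal/mol and the propyl member's by -0.8 kcal/mol; taken as the propyl member's barrier less the trifluoromethyl member's, the gap is +2.7 kcal/mol in electronic energy and +2.5 kcal/mol in the zero-point-corrected energy, a move of 0.2 kcal/mol.

Among 244 counted pairs that 171 reactions of the class form, a single barrier moves by a median of 0.5 kcal/mol, the gap of a pair by a median of 0.2 kcal/mol, signs left aside; eight of ten gaps keep within 0.3 kcal/mol; of the 162 pairs whose gap is called in electronic energy, the order is kept in the zero-point-corrected energy by 151, turned round by none and too close to call for 11; this pair is one of those counted.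

As for a further pair of this class, the estimate of the gap in the zero-point-corrected energy is the gap in electronic energy, to within 0.3 kcal/mol in eight cases of ten; a single barrier is another matter: its median move, 0.5 kcal/mol, is at least twice the gap's, 0.2 kcal/mol; these numbers are on the change of the kind of energy alone, not on how true the harmonic treatment is.

Here the gap moves by 0.2 kcal/mol and so lies within the 0.3 kcal/mol that eight of ten keep; the trifluoromethyl member has the lower barrier in electronic energy and in the zero-point-corrected energy alike: the order holds.

How often such an estimate holds was counted on some computed cases of the class; for further cases it may hold less often.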